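`C[CH:9]=[N+:5]=[N-:4].N#CC[C:7]#[CH:3]>>C[C@@H:9]1[N:5]=[N:4][CH:3]=[C:7]1CC#N`

`C[CH:9]=[N+:5]=[N-:4].c1coc([C:7]#[CH:3])n1>>C[C@H:9]1[N:5]=[N:4][CH:3]=[C:7]1c1ncco1`

As drawn, from left to right, either reaction is a 1,3-dipolar cycloaddition of a diazo compound to an alkyne.

The single change between the two structures is the group on C7. The cyanomethyl member carries there a methylene carbon bearing a cyano group. The oxazol-2-yl member carries a five-membered ring of three carbons, one nitrogen and one oxygen, joined to C7 through the ring carbon that lies between the oxygen and the nitrogen. The diazo partner is the same in both members: diazoethane, in which C9 bears a methyl group and a hydrogen and is doubly bonded to N5, which holds the formal positive charge and is doubly bonded to the terminal N4, which holds the formal negative charge. The other partner is in each case a terminal alkyne, with the triple bond C7-C3 and a hydrogen on C3. Two bonds form in each reaction, C9-C7 and N4-C3, and no bond breaks as drawn; C9-N5 drops to a single bond and C7-C3 drops to a double bond. The varied group stands directly on C7, an atom that gains a bond. Each product is a five-membered ring of C9, N5, N4, C3 and C7, with double bonds between N5 and N4 and between C3 and C7. C9 is the one saturated ring atom, and the varied group remains on C7.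

Every barrier below is an electronic energy in the gas phase; which barrier is the lower is said only for gaps over 1.0 kcal/mol; one set of geometries, from B3LYP-D3(BJ)/def2-SVP, serves both levels; for either member a barrier is the height above the separated molecules. At B3LYP/def2-SVP the barrier is 15.9 kcal/mol for the cyanomethyl member and 11.8 kcal/mol for the oxazol-2-yl member; the gap is 4.1 kcal/mol, and the lower barrier is the oxazol-2-yl member's. The barriers at B3LYP-D3(BJ)/def2-SVP are 8.9 kcal/mol for the cyanomethyl member and 5.2 kcal/mol for the oxazol-2-yl member: the oxazol-2-yl member has the lower one, by 3.7 kcal/mol. The change from B3LYP/def2-SVP to B3LYP-D3(BJ)/def2-SVP moves the cyanomethyl member's barrier by -7.0 kcal/mol and the oxazol-2-yl member's by -6.6 kcal/mol: the gap (the oxazol-2-yl member's barrier less the cyanomethyl member's) goes from -4.1 kcal/mol to -3.7 kcal/mol and so moves by 0.4 kcal/mol. With 327 pairs of 313 reactions of this class counted, the sizes of the moves have these medians: 6.9 kcal/mol for a barrier, 0.7 kcal/mol for a gap; for eight of ten gaps the move is 1.8 kcal/mol or less; where the gap is called at B3LYP/def2-SVP, in 238 pairs, the order holds at B3LYP-D3(BJ)/def2-SVP in 184, turns in 11 and is too close to call in 43; this pair is one of those counted. With a further pair of the class in view, the gap at B3LYP/def2-SVP carries over to B3LYP-D3(BJ)/def2-SVP as it is, within 1.8 kcal/mol in eight cases of ten; a single barrier is another matter: its median move, 6.9 kcal/mol, is at least twice the gap's, 0.7 kcal/mol; what is counted is how the change of level carries through a pair, not the error of either level. Worked on this pair: a move of 0.4 kcal/mol, within the 1.8 kcal/mol that eight of ten keep; the oxazol-2-yl member has the lower barrier at B3LYP/def2-SVP and at B3LYP-D3(BJ)/def2-SVP alike: the order holds.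

How often such an estimate holds was counted on some computed cases of the class; for further cases it may hold less often.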